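`F[C:1]([CH:4]=[C:9]=[O:8])=[O:3].C[C:6]#[CH:10]>>C[c:6]1[c:9](=[O:8])[cH:4][c:1](F)[o:3][cH:10]1`

`c1cc([C:1]([CH:4]=[C:9]=[O:8])=[O:3])ccn1.C[C:6]#[CH:10]>>C[c:6]1[c:9](=[O:8])[cH:4][c:1](-c2ccncc2)[o:3][cH:10]1`

The two reactions shown share their class: either one, taken from left to right as drawn, is a [4+2] cycloaddition of an alpha-oxoketene with an alkyne to a 4H-pyran-4-one.

One group separates the two: C1 carries a fluorine atom in the fluoro member and a 4-pyridyl ring in the 4-pyridyl member. Each left-hand side holds two molecules. One is the alpha-oxoketene, where C1 is a carbonyl carbon, double-bonded to O3 and singly bonded to C4, and C4 is double-bonded to the ketene carbon C9, which carries O8. The other, in both members, is the alkyne, with a methyl group on C6 and a hydrogen on C10. Each right-hand side is one molecule with a six-membered ring. That ring runs C1, O3, C10, C6, C9, C4. Two new bonds close it: O3-C10 forms and C9-C6 forms. Every pair of atoms bonded on the left is still bonded on the right. O3-C1 drops to a single bond, C4-C9 drops to a single bond and C1-C4 rises to a double bond. C10-C6 is triple on the left and double on the right. The changed group sits on C1 on both sides, directly on an atom whose bonds change. In the 4-pyridyl member it is joined to C1 through the ring carbon opposite its nitrogen, and that nitrogen lies further off.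

Only the level changes; the reaction energies stay electronic and in the gas phase; either member's reaction energy is a difference between the separate, relaxed molecules of the two sides: right-hand side less left-hand side; at neither level is a structure relaxed again: reactants and products stand as optimised at B3LYP-D3(BJ)/def2-SVP; two reaction energies within 1.0 kcal/mol of each other are too close to call; otherwise the more negative one is named as the lower.

At M06-2X/def2-TZVP the fluoro member shows a reaction energy of -43.2 kcal/mol, the 4-pyridyl member one of -56.6 kcal/mol: a difference of 13.4 kcal/mol, and the 4-pyridyl member lies lower.

For the reaction energy at ωB97M-V/def2-TZVP the calculation returns -42.5 kcal/mol for the fluoro member and -56.1 kcal/mol for the 4-pyridyl member; the difference comes to 13.6 kcal/mol, and the lower value belongs to the 4-pyridyl member.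

On paper, the 4-pyridyl member's reaction forwards and the fluoro member's backwards add up to an exchange, whose energy is the 4-pyridyl member's reaction energy less the fluoro member's.

Between M06-2X/def2-TZVP and ωB97M-V/def2-TZVP the shifts in reaction energy are +0.7 kcal/mol for the fluoro member, +0.5 kcal/mol for the 4-pyridyl member: the difference goes from -13.4 kcal/mol to -13.6 kcal/mol, a change of 0.2 kcal/mol.

For this class the count runs over 333 pairs, which draw on 229 reactions: the median sizes are 0.5 kcal/mol for the shift of a reaction energy and 0.3 kcal/mol for the change of a difference; in eight pairs out of ten the change stays at 0.6 kcal/mol or less; for the 214 pairs that can be ranked at M06-2X/def2-TZVP, the ranking at ωB97M-V/def2-TZVP is the same in 202, reversed in none and too close to call in 12; this pair was itself counted.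

For one more pair from the class, no correction is applied: the difference at M06-2X/def2-TZVP is taken over at ωB97M-V/def2-TZVP, and eight times out of ten that misses by 0.6 kcal/mol or less; of the 214 ranked pairs the ranking survives in 202; single reaction energies are shifted more, but less than twice as much: 0.5 kcal/mol against 0.3 kcal/mol in the median; agreement between the two settings is counted; the accuracy of either level is a separate matter.

Held against that rule, this pair's difference changes by 0.2 kcal/mol, within the rule's 0.6 kcal/mol; at M06-2X/def2-TZVP as at ωB97M-V/def2-TZVP, the lower reaction energy belongs to the 4-pyridyl member.

How often such an estimate holds was counted on some computed cases of the class; for further cases it may hold less often.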